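What can I read off this step from its structures alone, atom by atom?

Start with the groups around the reacting atoms, as drawn: `C/[N+:9]([CH2-:2])=[CH:5]\C#N.C[Se][CH:8]=[CH2:6]>>C[Se][C@H:8]1[CH2:2][N:9](C)[C@@H:5](C#N)[CH2:6]1`. The step drawn here, read from left to right, is a 1,3-dipolar cycloaddition of an azomethine ylide to an alkene.

The left-hand molecule is a chain of three atoms, C2, N9 and C5, with N9 in the middle. N9 carries a formal positive charge and a methyl group, and a double bond joins it to C5. C2 is a methylene end with a formal negative charge. C5 bears one hydrogen and a cyano group. The second molecule is the alkene: C8 and C6 share the double bond, C8 bears one hydrogen and a methylseleno group, attached through selenium, and C6 is a methylene end.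

The product is one molecule, a ring of five atoms: four carbons and one nitrogen. Two new bonds stand in it: C5-C6 and C2-C8. C6-C8 drops to a single bond. The carbon-nitrogen double bond of the ylide is a single bond on the product side, and neither formal charge remains. No bond is gone entirely. C5 and C8 are stereocentres in the product, each with its configuration drawn.

By reaction energy is meant the difference between the separate, relaxed molecules of the two sides; the comparison is of electronic energies in the gas phase; one set of geometries, optimised at B3LYP-D3(BJ)/def2-SVP, serves both levels. From B3LYP/def2-SVP to B3LYP-D3(BJ)/def2-SVP this step's reaction energy goes from -48.2 kcal/mol to -56.0 kcal/mol; that is a shift of -7.8 kcal/mol. In this class, with 449 steps counted, the shift has a median of -8.0 kcal/mol, eight of ten from -9.3 kcal/mol to -6.5 kcal/mol; this step is among those counted and lies inside that span. As to a further step of the class, take 8.0 kcal/mol off the value at B3LYP/def2-SVP, and the result estimates its reaction energy at B3LYP-D3(BJ)/def2-SVP; the margin is 1.5 kcal/mol, as far as that span reaches from the median; the margin is on the shift between the two levels alone, not on how accurate either level is. On this step: -48.2 kcal/mol less 8.0 kcal/mol gives -56.2 kcal/mol, where B3LYP-D3(BJ)/def2-SVP gives -56.0 kcal/mol; the difference, 0.2 kcal/mol, is inside the margin.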